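Three bonds have to be made or broken in `[H]/N=[CH:1]\[N:2](C)[C:9](=O)[C:6](=O)O>>C[N:2]=[C:9]=O.[H]/N=[CH:1]\[C:6](=O)O`: C6-C1, C9-C6 and N2-C1. The steps of one class all share one pattern of changing bonds between the same elements; in this step a carbon-carbon bond forms, a carbon-carbon bond breaks, a carbon-nitrogen bond breaks and a carbon-nitrogen single bond becomes a double bond; the members are steps that start from one molecule, taken from two public data sets and computed anew. The sorting looks at the changing bonds and at which of them share an atom, at nothing beyond in the molecule; the members hold up to 10 non-hydrogen atoms.

The reactant, `[H]/N=[CH:1]\[N:2](C)[C:9](=O)[C:6](=O)O`, is a single open chain built around N2, a nitrogen that carries three carbons: a methyl group, C1 and C9. C1 is the carbon of an imine; it bears one hydrogen and a double bond to a nitrogen with a hydrogen of its own. C9 is a carbonyl carbon, and with N2 it makes up an amide. The other neighbour of C9 is C6, the carbon of a carboxylic acid. In the step, C6-C1 forms, C9-C6 breaks, N2-C1 breaks, and N2-C9 rises to a double bond. At the saddle point the reacting atoms C1, N2, C9 and C6 form a ring of four atoms. One molecule gives two. In `[H]/N=[CH:1]\[C:6](=O)O` the new C6-C1 bond puts the acid group on the imine carbon C1, where N2 stood in the reactant. In `C[N:2]=[C:9]=O`, methyl isocyanate, N2 bears the methyl group and a double bond to C9, and C9 bears a second double bond, to its oxygen.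

Both barriers are electronic energies in the gas phase, counted from the minimum at the reactant end of the path, on geometries from B3LYP-D3(BJ)/def2-SVP. From M06-2X/def2-TZVP to ωB97M-V/def2-TZVP this step's barrier goes from 82.4 kcal/mol to 82.8 kcal/mol: by +0.4 kcal/mol. That move has a median of -0.3 kcal/mol in its class (162 steps computed alike) and runs from -1.4 kcal/mol to +1.0 kcal/mol in eight of ten: this step lies inside that span. The class's median move is small, -0.3 kcal/mol, so it is the allowance that counts; for a next step of this class computed alike, add the class's median to its barrier at M06-2X/def2-TZVP and allow 1.3 kcal/mol either way for the barrier at ωB97M-V/def2-TZVP: of the steps counted, eight of ten or more bear that out. If nothing is added, this step's barrier at M06-2X/def2-TZVP is 0.4 kcal/mol off the one at ωB97M-V/def2-TZVP; once the median is added the distance is 0.7 kcal/mol (the sum: 82.1 kcal/mol): within the allowance; for this one step adding the median widens the miss. This step is itself among the 162 steps counted.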